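The bond to be made in `C1COC(/[N:8]=[CH:3]/[CH:1]=[N+:5]=[N-:4])O1>>C1COC([n:8]2[n:4][n:5][cH:1][cH:3]2)O1` is N8-N4, and every atom keeps its other neighbours. As drawn, from left to right, this step is a ring closure of an alpha-diazoimine to a 1,2,3-triazole. The reactant is an open chain of five atoms, N8, C3, C1, N5 and N4, with N8 doubly bonded to C3 in the imine and the diazo group at C1, which has a formal positive charge on N5 and a formal negative charge on the terminal N4. C3 and C1 each carry one hydrogen atom. The substituent on N8 is a saturated five-membered ring of two oxygen atoms and three carbon atoms, attached through the carbon that stands between the two oxygen atoms. Of the drawn bonds, none breaks. In the product, N8, N4, N5, C1 and C3 form a five-membered ring of three adjacent nitrogen atoms and two carbon atoms, and the formal charges are gone. N8 is bonded to C3, N4 and the carbon of the saturated ring. In the drawing with localised double bonds, N8-C3 and C1-N5 each drop to a single bond and C3-C1 rises to a double bond. Reaction energies are differences between the minima at the two ends of the path; all energies are electronic energies in the gas phase; one set of geometries, optimised at B3LYP-D3(BJ)/def2-SVP, serves both levels. This step's reaction energy is -21.2 kcal/mol at M06-2X/def2-TZVP and -22.9 kcal/mol at ωB97M-V/def2-TZVP; the shift is -1.7 kcal/mol. In this class, with 38 steps counted, the median shift is -2.5 kcal/mol and eight of ten fall between -2.6 kcal/mol and -2.3 kcal/mol; this step is among those counted and lies over that span. Given a further step of the class, take 2.5 kcal/mol off its reaction energy at M06-2X/def2-TZVP to estimate the one at ωB97M-V/def2-TZVP, with a margin of 0.2 kcal/mol (how far that span reaches from its median); the margin tells how well the one level can stand in for the other in this class, not how accurate either is. On this step: -21.2 kcal/mol less 2.5 kcal/mol gives -23.7 kcal/mol, against -22.9 kcal/mol at ωB97M-V/def2-TZVP; the difference, 0.8 kcal/mol, is outside the margin.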